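`CC(=O)[N:4](C)[CH:6]=[CH2:5]`

Three atoms, N4, C5 and C6, make up the ring of reacting atoms at the saddle point of this step: `CC(=O)[N:4](C)[CH:6]=[CH2:5]>>CC(=O)[N@@+:4]1(C)[CH2:5][CH-:6]1`. The bonds that change in this step: a carbon-nitrogen bond forms and a carbon-carbon double bond becomes a single bond; the members of its class, steps that start from one molecule, drawn from a public data set and recomputed here, share this pattern. The class takes in which changing bonds share an atom and leaves out all else in a structure; in size the members go up to 10 non-hydrogen atoms. The starting molecule, `[CH2:5]=[CH:6][N:4](C)C(C)=O`, is an open-chain amide. Its nitrogen, N4, carries an acetyl group, a methyl group and a vinyl group, and has no formal charge. The vinyl group is attached to N4 by a single bond through C6, a carbon that bears one hydrogen. The other end of the vinyl group, C5, is a methylene carbon with two hydrogens, and it stands two bonds away from N4 in the drawing. The double bond of the vinyl group joins C5 and C6. In this step N4-C5 forms, and C6-C5 drops to a single bond. The product, `CC(=O)[N@+:4]1(C)[CH-:6][CH2:5]1`, holds a new three-membered ring of N4, C5 and C6. N4 now bears a formal positive charge, and the drawing gives it a defined configuration. C6 now bears a formal negative charge beside its one hydrogen, and C5 is a ring methylene. B3LYP-D3(BJ)/def2-SVP for energies, geometries and harmonic frequencies alike, an ideal gas at 298.15 K and 1 atm; in this class one molecule passes through the saddle point, and barriers count from the minimum at the reactant end of the path. Zero-point energy, thermal enthalpy and entropy all change on the way up; the first two changes, and minus the temperature times the third, make the electronic barrier a free energy of activation. For this step the calculation gives 89.2 kcal/mol in electronic energy and 87.3 kcal/mol in free energy: its correction is -1.9 kcal/mol. Among 77 steps of this class the correction runs from -2.6 kcal/mol to 0.0 kcal/mol in four cases of five, with -1.3 kcal/mol as its median; the step told here lies inside that range. To estimate a further step of this class, take 1.3 kcal/mol off its electronic barrier and expect to be within 1.3 kcal/mol, as for at least four in five counted steps. On this step the rule predicts 87.9 kcal/mol, the calculation finds 87.3 kcal/mol, 0.6 kcal/mol away, inside the margin.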